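In `C#[C:1][CH:6](C)[OH:9]` the carbon C6 carries a hydrogen, a methyl group, the hydroxyl oxygen O9 with its hydrogen H9, and an ethynyl group attached through its inner carbon C1. In `[H]/[N:3]=[CH:5]/N=C` the carbon C5 is doubly bonded to N3, which holds a hydrogen, and also bears a second nitrogen, itself doubly bonded to a methylene end. The products are `C[CH:6]=[O:9]` and `C#[C:1][CH:5]([NH2:3])N=C`. Comparing the two sides shows what has to change. C1-C5 forms and H9-N3 forms, while C6-C1 breaks and O9-H9 breaks. C6-O9 rises to a double bond, and C5-N3 drops to a single bond. The ethynyl group thus passes from C6 to C5, and H9 passes from O9 to N3, all in the same step. At the saddle point the reacting atoms form a ring of six atoms: C1, C5, N3, H9, O9 and C6.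

The saddle point and the minima on both sides were optimised at B3LYP-D3(BJ)/def2-SVP, and every other level here is a single point on those structures. How high is the barrier at the level of the geometry, and how far does the number differ at each other level? What does the reaction energy come to at each? Barriers are counted from the separated molecules; unless something else is named they are given in electronic energy, in the gas phase, at B3LYP-D3(BJ)/def2-SVP. The step has a barrier of 32.1 kcal/mol in electronic energy above the separated molecules at B3LYP-D3(BJ)/def2-SVP in the gas phase. For the overall change, the calculation gives a reaction energy of -3.5 kcal/mol in electronic energy between the separate, relaxed molecules of the two sides at B3LYP-D3(BJ)/def2-SVP in the gas phase.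

Next comes B3LYP/def2-SVP, which uses the same basis set as the level of the geometry. The saddle point now lies at a barrier of 39.9 kcal/mol in electronic energy above the separated molecules at B3LYP/def2-SVP//B3LYP-D3(BJ)/def2-SVP in the gas phase. The two sides are separated by a reaction energy of -3.3 kcal/mol in electronic energy between the separate, relaxed molecules of the two sides at B3LYP/def2-SVP//B3LYP-D3(BJ)/def2-SVP in the gas phase. In electronic energy in the gas phase, the change from B3LYP-D3(BJ)/def2-SVP to B3LYP/def2-SVP//B3LYP-D3(BJ)/def2-SVP raises the barrier, counted from the separated molecules, by 7.7 kcal/mol.

Two further levels share a different basis set, and each brings its own functional. What do they give for the same step? For M06-2X/def2-TZVP, the step has a barrier of 42.9 kcal/mol in electronic energy above the separated molecules at M06-2X/def2-TZVP//B3LYP-D3(BJ)/def2-SVP in the gas phase. The overall change comes out as a reaction energy of -1.2 kcal/mol in electronic energy between the separate, relaxed molecules of the two sides at M06-2X/def2-TZVP//B3LYP-D3(BJ)/def2-SVP in the gas phase. In electronic energy in the gas phase, the change from B3LYP-D3(BJ)/def2-SVP to M06-2X/def2-TZVP//B3LYP-D3(BJ)/def2-SVP raises the barrier, counted from the separated molecules, by 10.8 kcal/mol. For ωB97M-V/def2-TZVP, the calculation yields a barrier of 41.6 kcal/mol in electronic energy above the separated molecules at ωB97M-V/def2-TZVP//B3LYP-D3(BJ)/def2-SVP in the gas phase. The overall change is then a reaction energy of -2.6 kcal/mol in electronic energy between the separate, relaxed molecules of the two sides at ωB97M-V/def2-TZVP//B3LYP-D3(BJ)/def2-SVP in the gas phase. In electronic energy in the gas phase, the change from B3LYP-D3(BJ)/def2-SVP to ωB97M-V/def2-TZVP//B3LYP-D3(BJ)/def2-SVP raises the barrier, counted from the separated molecules, by 9.5 kcal/mol.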